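Groups on the reacting atoms, as drawn in `N/[CH:1]=[C:2](\O)[CH:5]=[O:4]>>N[CH2:1][C:2](O)=[C:5]=[O:4]`: C1 carries an amino group and one hydrogen, C2 next to it carries a hydroxyl group, and C5, bonded to C2, is an aldehyde carbon bearing H5 and the carbonyl oxygen O4. The bonds that change in this step: a carbon-hydrogen bond forms, a carbon-hydrogen bond breaks, a carbon-carbon single bond becomes a double bond and a carbon-carbon double bond becomes a single bond; the members of its class, steps that start from one molecule, drawn from a public data set and recomputed here, share this pattern. Of a structure only the changing bonds, and which of them have an atom in common, decide on membership; 8 non-hydrogen atoms is the largest member's size. The reactant is one open-chain molecule, three carbons in a row, C1, C2, C5, with the double bond between C1 and C2. Amino and hydroxyl groups share that double bond: an enamine and an enol at once, with the aldehyde attached at the enol carbon. H5 is the aldehyde hydrogen, and it is the one atom that changes partner: the C5-H5 bond breaks and the C1-H5 bond forms. C2-C1 drops to a single bond and C2-C5 rises to a double bond. At the saddle point four of the five named atoms, C1, C2, C5 and H5, form a ring, and O4 lies outside it. New in the product is a ketene unit, C2 double-bonded to C5 and C5 double-bonded to O4, with a hydroxyl group on C2; C1 now bears two hydrogens beside its amino group, and C5 bears none. Both barriers are electronic energies in the gas phase, counted from the minimum at the reactant end of the path, on geometries from B3LYP-D3(BJ)/def2-SVP. This step's barrier is 71.8 kcal/mol at M06-2X/def2-TZVP and 70.3 kcal/mol at ωB97M-V/def2-TZVP: it moves by -1.5 kcal/mol. For that change the class's median is -1.3 kcal/mol over 194 steps computed alike; eight of ten lie between -1.9 kcal/mol and -0.7 kcal/mol; this step lies inside that span. For a next step computed alike expect the barrier at ωB97M-V/def2-TZVP within 0.6 kcal/mol of its barrier at M06-2X/def2-TZVP plus the class's median: the sum lay that near in eight of ten or more of the steps counted. On this step itself the barrier at M06-2X/def2-TZVP lies 1.5 kcal/mol from the one at ωB97M-V/def2-TZVP; the median added brings it to 70.5 kcal/mol, 0.2 kcal/mol away: within the allowance. This step is itself among the 194 steps counted.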